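In `Fc1cccc(C[S:2][O:5][CH2:8][C:3]#[CH:7])c1>>Fc1cccc(C[S@:2]([CH:7]=[C:3]=[CH2:8])=[O:5])c1`, the bond C7-S2 has to be made and the bond C8-O5 has to be broken. As drawn, from left to right, this step is a [2,3]-sigmatropic rearrangement of a propargylic sulfenate to an allenyl sulfoxide. The reactant, `[CH:7]#[C:3][CH2:8][O:5][S:2]Cc1cccc(F)c1`, holds the reacting atoms in an open chain that runs S2, O5, C8, C3, C7. Its sulfur is divalent: S2 bears O5 and a benzylic methylene group, whose aromatic ring carries fluorine meta to that methylene. O5 links S2 to C8, a carbon with two hydrogens. C8 is attached to C3, and C3 is joined by a triple bond to C7, the terminal alkyne carbon, which bears one hydrogen. S2 and C7 are the two ends of the chain, and no bond joins them in the reactant. The benzylic methylene group and the fluorinated ring lie outside the bonds that change, and they remain on S2. In the computed transition state, the reacting atoms S2, O5, C8, C3 and C7 form a ring of five atoms. The product, `[CH2:8]=[C:3]=[CH:7][S@:2](=[O:5])Cc1cccc(F)c1`, holds the new C7-S2 bond, and O5 is now attached to S2 alone, by a double bond. S2 bears O5, C7 and the benzylic methylene group, and it is drawn with a defined configuration. C7-C3 and C3-C8 are both double bonds in the product, which makes C7, C3 and C8 an allene with a terminal methylene at C8. Gas phase, electronic energies, barriers from the reactant at its lowest located minimum; the geometries come from B3LYP-D3(BJ)/def2-SVP. +1.9 kcal/mol: by so much this step's barrier moves from B3LYP-D3(BJ)/def2-SVP, 21.6 kcal/mol, to ωB97M-V/def2-TZVP, 23.5 kcal/mol. In its class, 65 steps computed alike, the same change comes to +1.4 kcal/mol in the median and to between 0.0 kcal/mol and +2.8 kcal/mol in eight of ten: this step lies inside that span. A next step of this class computed alike: its barrier at B3LYP-D3(BJ)/def2-SVP plus the class's median, give or take 1.4 kcal/mol, is what to expect at ωB97M-V/def2-TZVP: it held in eight of ten or more of these steps. This step's own sum, 23.0 kcal/mol, misses its barrier at ωB97M-V/def2-TZVP by 0.5 kcal/mol: within the allowance; without the median added the miss is 1.9 kcal/mol; this step is one of the 65 steps counted.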